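Anyone handed `CC(C)C[C:4]#[N+:9][S-:6].CS[CH:1]=[CH2:5]>>CS[C@H:1]1[C:4](CC(C)C)=[N:9][S:6][CH2:5]1` would think straight away of a reactive, high-energy dipole meeting an alkene that bears a thiomethyl group. As drawn, from left to right, this step is a 1,3-dipolar cycloaddition of a nitrile sulfide to an alkene. Partner A is `CC(C)C[C:4]#[N+:9][S-:6]`, which bears C4, S6 and N9, and partner B is `[CH2:5]=[CH:1]SC`, which bears C1 and C5. The thiomethyl group stands on C1, and the branched alkyl chain stands on C4. Two bonds form, C4-C1 and S6-C5, and a five-membered ring closes through C1, C4, N9, S6 and C5.

The forecaster reasoned that C4 was the electrophilic end of the dipole and that C5 was the nucleophilic carbon of the alkene. Pairing C4 with C1 should therefore work against the pull of the alkene. The thiomethyl group should also hamper the approach to C1. The forecaster expected these two effects to push the barrier up somewhat. It argued that a reactive dipole should keep the intrinsic barrier in check. It also reasoned that bringing two molecules together should carry an entropic penalty in the free energy. The forecaster concluded that these effects would combine into one figure for the barrier.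

For the geometry, the forecaster expected the forming carbon-carbon bond to be shorter than the forming carbon-sulfur bond at the transition state, since the larger sulfur should end with a longer bond. The sulfur end should be only weakly advanced, and the carbon end should be slowed by the thiomethyl group. The forecaster pictured a fairly balanced transition state with both bonds far from complete, so it should lie in the central region of the path.

Start with the geometry of the saddle point. The optimised structure has a C4-C1 distance of 2.21 Å at the transition state. The forecast of 2.25 Å for C4-C1 was 0.04 Å too long, which counts as a hit. The sulfur side of the ring shows an S6-C5 distance of 2.67 Å. The forecast of 2.45 Å for S6-C5 was 0.22 Å too short. For scale, the calculation ends the path with a C4-C1 distance of 1.53 Å at the product end of the path and an S6-C5 distance of 1.85 Å.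

How far have the bonds come? The bond orders are of Wiberg's kind, in the IAO basis and the charges are IAO charges, at B3LYP-D3(BJ)/def2-SVP. The saddle point carries a bond order of 0.30 for C4-C1 at the transition state and a bond order of 0.30 for S6-C5. In the two bonds of the starting multiple systems the calculation has a bond order of 2.17 for C4-N9 and a bond order of 1.60 for C1-C5. On average the two forming bonds stand at 31% of their change in bond order. Along the path the bonds change in one stage. The blind forecast that the transition state would be central does not hold: the saddle point is early.

Next, the frontier orbitals of the two molecules. Across the pair they show a gap of 5.7 eV from the HOMO of partner B to the LUMO of partner A at B3LYP-D3(BJ)/def2-SVP and, the other way round, a gap of 5.9 eV from the HOMO of partner A to the LUMO of partner B at B3LYP-D3(BJ)/def2-SVP.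

Now the energy. The level is PBE0-D3(BJ)/def2-TZVP//B3LYP-D3(BJ)/def2-SVP in the gas phase and the energies are given in free energy (harmonic, 1 M), unless something else is named; a barrier is counted from the separated molecules. Across the whole step the calculation has a reaction energy in free energy (harmonic, 1 M) between the separate, relaxed molecules of the two sides at PBE0-D3(BJ)/def2-TZVP//B3LYP-D3(BJ)/def2-SVP in the gas phase that comes to -33.6 kcal/mol. With the saddle point and the minima on both sides kept as optimised at B3LYP-D3(BJ)/def2-SVP, the barrier in free energy (harmonic, 1 M) above the separated molecules in the gas phase comes to 16.8 kcal/mol at B3LYP-D3(BJ)/def2-SVP, 28.3 kcal/mol at B3LYP/6-31G(d), 23.2 kcal/mol at ωB97X-D/6-311+G(d,p), 24.6 kcal/mol at ωB97X-D/def2-TZVP and 19.1 kcal/mol at PBE0-D3(BJ)/def2-TZVP. The blind forecast of 22.0 kcal/mol for the barrier in free energy (harmonic, 1 M) above the separated molecules at PBE0-D3(BJ)/def2-TZVP//B3LYP-D3(BJ)/def2-SVP in the gas phase was 2.9 kcal/mol too high.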